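The question is which bonds change in the step `CCC(=O)N(C[CH:3]=[CH2:1])c1c(c(Cl)cc(CNc2c(C#N)c(nn2-c2ccccc2)C)[c:7]1)OC>>c1(NCc2cc(Cl)c(OC)c3N(C(CC)=O)C[CH:3][CH2:1][c:7]32)c(C#N)c(nn1-c1ccccc1)C`, and how high its barrier is.

C7 is the ring carbon that bears the unpaired electron in the reactant. One ring neighbour of C7 carries the nitrogen, which bears the propanoyl group and the allyl group; the other ring neighbour carries the methylene group with the secondary amine. The methoxy group and the chlorine stand on ring carbons that are not neighbours of C7. C1 is the unsubstituted terminal methylene carbon of the allyl group, and C3 is the carbon next to it, joined through one methylene group to that same nitrogen.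

The step is a closure of a six-membered ring by an aryl radical on an allyl group.

Comparing the two sides gives the changes. C1-C7 forms, and no drawn bond breaks. C1-C3 becomes a single bond, and in the product the unpaired electron sits on C3.

How close are C1 and C7 in the transition structure, and how long is C1-C3 there? The computed saddle point has C1-C7 measuring 2.31 Å at the saddle point and C1-C3 at 1.35 Å at the transition state. The reactant has a C1-C3 separation of 1.33 Å at the path's start. The product has C1-C3 of length 1.49 Å in the path's last minimum and C1-C7 at 1.51 Å at the path's end.

How high is the barrier to this closure, and where does the step end? For the energies, gas-phase free energy (298 K, 1 atm, Grimme's treatment of low modes) is meant, measured from the minimum on the reactant side. The origin of energies and structures is the neural network potential OrbMol v2. The computation gives a barrier of 4.5 kcal/mol. For the whole step there is a reaction energy of -36.2 kcal/mol, between the two end minima. One starting conformer lies behind the barrier. The potential aims to copy ωB97M-V/def2-TZVPD.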